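`c1ccc([N+:7](=[CH2:4])[O-:8])cc1.C/[CH:1]=[CH:5]\C=O`

The left side of the arrow holds two molecules. In the first, the methylene end C4 is double-bonded to N7, and N7 also carries a phenyl ring and the oxygen O8. Formal charges stand on these last two atoms, plus on N7 and minus on O8. In the second molecule, a carbon-carbon double bond C1-C5 has a methyl group on C1 and a formyl group on C5. Written out, the step is `c1ccc([N+:7](=[CH2:4])[O-:8])cc1.C/[CH:1]=[CH:5]\C=O>>C[C@@H:1]1[CH2:4][N:7](c2ccccc2)[O:8][C@@H:5]1C=O`.

The step drawn here, read from left to right, is a 1,3-dipolar cycloaddition of a nitrone to an alkene.

Two bonds form, C4-C1 and O8-C5. They join the two molecules at both ends, and a ring of five atoms closes in `C[C@@H:1]1[CH2:4][N:7](c2ccccc2)[O:8][C@@H:5]1C=O`, running C1, C4, N7, O8, C5. In that ring C4-N7 drops to a single bond, and C1-C5 drops to a single bond as well. The methyl group stays on C1, the formyl group stays on C5, and the phenyl ring stays on N7.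

Two conventions come in here. What follows is electronic energy at B3LYP-D3(BJ)/def2-SVP in the gas phase, with each barrier counted from the complex of the two partners, wherever nothing else is named. Bond orders are Wiberg bond orders in the IAO basis.

Two pairs of atoms are the ones to watch along the path, C4 with C1 and O8 with C5. In the calculation, the point at 26% of the stretch of the path in which the bonds change has an electronic energy at B3LYP-D3(BJ)/def2-SVP in the gas phase of 7.8 kcal/mol above the complex of the two partners, with 2.24 Å for C4-C1 (bond order 0.27), 2.44 Å for O8-C5 (0.13).

Where does the transition state lie on this stretch? The transition state comes at 38% of the stretch of the path in which the bonds change. In shape it is endo, and s-cis as to the formyl group on C5, with the reacting atoms in a ring of five atoms.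

How high is that saddle point? The calculation gives it a barrier of 9.2 kcal/mol above the complex of the two partners, in electronic energy at B3LYP-D3(BJ)/def2-SVP in the gas phase. Beside this figure stands a barrier of 13.7 kcal/mol above the complex of the two partners, in electronic energy at ωB97M-V/def2-TZVP//B3LYP-D3(BJ)/def2-SVP in the gas phase.

How far have the two forming bonds come at the saddle point? Early or late is judged here by the bond orders: on average the two forming bonds have come 35% of their way at the transition state (early under 40%, late over 60%), which makes it early; the place on the way, in per cent of the stretch, is a second measure. The path has a single stage.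

Now C4-C1 and O8-C5 once more, past the saddle point. In the computed path, the point at 51% of the stretch of the path in which the bonds change has an electronic energy at B3LYP-D3(BJ)/def2-SVP in the gas phase of 6.6 kcal/mol above the complex of the two partners, with 1.82 Å for C4-C1 (bond order 0.70), 2.27 Å for O8-C5 (0.32). From the point at 51% of that stretch the energy has 27.4 kcal/mol yet to fall to the minimum at the product end of the path. The whole step comes out at a reaction energy of -20.8 kcal/mol between the minima at the two ends of the path, in electronic energy at B3LYP-D3(BJ)/def2-SVP in the gas phase.

Do C4-C1 and O8-C5 form together, or one after the other? Along the path O8-C5 lags behind C4-C1. C4-C1 has made half of its change by 40% of the stretch of the path in which the bonds change, and O8-C5 has made half of its change by 68% of that stretch.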